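`O=[C:1]=[CH:5]Br.COc1ccccc1[CH:8]=[O:6]>>COc1ccccc1[C@@H:8]1[C@@H:5](Br)[C:1](=O)[O:6]1`

`O=[C:1]=[CH:5]Br.FC(F)(F)c1cccc([CH:8]=[O:6])c1>>O=[C:1]1[C@H:5](Br)[C@@H:8](c2cccc(C(F)(F)F)c2)[O:6]1`

The pair shown is made of two reactions of a single class: from left to right as drawn, a [2+2] cycloaddition of a ketene with a carbonyl compound to a beta-lactone each time.

A single change separates the two drawings: the aromatic ring bonded to C8 is a 2-methoxyphenyl group in the 2-methoxyphenyl member and a 3-(trifluoromethyl)phenyl group in the 3-(trifluoromethyl)phenyl member. Two molecules stand on the left-hand side of each reaction. One of them is common to both members, the bromoketene `O=[C:1]=[CH:5]Br`, in which C1 carries the ketene oxygen and is doubly bonded to C5, and C5 bears the bromine and a hydrogen. The other is an aromatic aldehyde, `COc1ccccc1[CH:8]=[O:6]` in the 2-methoxyphenyl member and `[O:6]=[CH:8]c1cccc(C(F)(F)F)c1` in the 3-(trifluoromethyl)phenyl member, whose carbonyl group consists of C8 and O6. Each right-hand side is one molecule, a beta-lactone with a four-membered ring. The atoms of that ring are C1, C5, C8 and O6. In both members C5-C8 forms and C1-O6 forms, while C5-C1 drops to a single bond and C8-O6 drops to a single bond. C5 and C8 are stereocentres as drawn on the right-hand side. The changed group stands directly on C8, an atom whose bonds change, on both sides of the reaction: on the aldehyde carbon at the left, on a ring carbon of the lactone at the right. The methoxy substituent occupies the ring position next to the carbon bonded to C8, and the trifluoromethyl substituent is separated from that carbon by one ring carbon.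

The four reaction energies are electronic energies, computed at B3LYP-D3(BJ)/def2-SVP; both reaction energies are defined alike: the difference between the separate, relaxed molecules of the two sides, with the left-hand side subtracted; lower means more negative or less positive, and a lower member is named only where the two differ by more than 1.0 kcal/mol; the four numbers rest on the structures optimised in the gas phase.

Taken in the gas phase, the reaction energy is -33.6 kcal/mol in the 2-methoxyphenyl member's case and -31.7 kcal/mol in the 3-(trifluoromethyl)phenyl member's: the 2-methoxyphenyl member is lower in reaction energy by 1.9 kcal/mol.

The reaction energies in a conductor-like polarizable continuum model of toluene are -33.3 kcal/mol (the 2-methoxyphenyl member) and -31.8 kcal/mol (the 3-(trifluoromethyl)phenyl member): the 2-methoxyphenyl member is lower in reaction energy by 1.5 kcal/mol.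

The difference, the 3-(trifluoromethyl)phenyl member's reaction energy less the 2-methoxyphenyl member's, is what a formal exchange would cost or give: the 3-(trifluoromethyl)phenyl member's reaction forwards together with the 2-methoxyphenyl member's backwards.

Putting the conductor-like model of toluene in place of the gas phase shifts the 2-methoxyphenyl member's reaction energy by +0.3 kcal/mol and the 3-(trifluoromethyl)phenyl member's by -0.1 kcal/mol; with its sign, the difference is +1.9 kcal/mol before and +1.5 kcal/mol after the change, 0.4 kcal/mol apart.

Within the class (461 counted pairs from 357 reactions), a pair's difference changes by a median of 0.2 kcal/mol, against 0.2 kcal/mol for a reaction energy alone, both as sizes; in eight pairs out of ten the change is 0.4 kcal/mol or less; for the 393 pairs that can be ranked in the gas phase, the ranking in the conductor-like model of toluene is the same in 387, reversed in none and too close to call in 6; this pair was itself counted.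

If a further pair from the class is to be judged, the difference in the conductor-like model of toluene can be put equal to the one in the gas phase, a rule that is off by 0.4 kcal/mol or less eight times out of ten; the ranking is kept in 387 of 393 ranked pairs; in this class one reaction energy alone shifts no more than a difference changes: 0.2 kcal/mol against 0.2 kcal/mol in the median; the 0.4 kcal/mol reflects how the differences scatter, not how accurate the continuum model is.

This pair: a change of 0.4 kcal/mol in the difference, within the 0.4 kcal/mol that covers eight pairs in ten; the 2-methoxyphenyl member stays the lower member, in the gas phase and in the conductor-like model of toluene.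

How often such an estimate holds was counted on some computed cases of the class; for further cases it may hold less often.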